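`FC(F)[C:4]([O:3][CH2:1][CH:6]=[CH2:9])=[CH2:5]`

C5-C9 has to form and O3-C1 has to break; those are the two bonds that come and go in `FC(F)[C:4]([O:3][CH2:1][CH:6]=[CH2:9])=[CH2:5]>>FC(F)[C:4](=[O:3])[CH2:5][CH2:9][CH:6]=[CH2:1]`. Around them the rest shifts: C4-O3 rises to a double bond, C5-C4 drops to a single bond, C1-C6 rises to a double bond and C6-C9 drops to a single bond.

Reading the start, `FC(F)[C:4]([O:3][CH2:1][CH:6]=[CH2:9])=[CH2:5]`: C4 carries the difluoromethyl group and O3, and it is double-bonded to the methylene end C5. O3 is tied through C1 to C6, and C6 is double-bonded to the methylene end C9. Walking the reacting atoms: C1, O3, C4, C5, then across the gap to C9, C6 and back to C1. That makes a ring of six atoms at the transition state. The difluoromethyl group stays on C4 throughout. The product, `[CH2:1]=[CH:6][CH2:9][CH2:5][C:4](=[O:3])C(F)F`, has O3 as a carbonyl oxygen on C4, with C1 and C6 now doubly bonded.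

Both paths start from this structure, end at this product and change this very list of bonds. The fork lies in the name alone: the ring of six goes as a boat on one path and as a chair on the other. Two names, one bond list, one product.

Bookkeeping for the notes below: the bond orders are of Wiberg's kind, in the IAO basis and the charges are IAO charges, at B3LYP-D3(BJ)/def2-SVP.

Open questions for each path: how far has O3-C1 gone at the transition state, where does C5-C9 stand against it, and how high is the barrier?

Start with the boat: O3-C1 has covered 59% of the way to its product bond order at the boat transition state. Where does C5-C9 stand on this path? At the boat transition state, O3-C1 is further along than C5-C9.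

Same two questions for the chair: O3-C1 has covered 53% of the way to its product bond order at the chair transition state. And C5-C9 here? At the chair transition state, C5-C9 is less advanced than O3-C1.

What about the position of each saddle point along its path? The transition state is central in both paths.

Now the energies. The level is ωB97M-V/def2-TZVP//B3LYP-D3(BJ)/def2-SVP in the gas phase and the energies are given in electronic energy, unless something else is named; a barrier is counted from the reactant at its lowest located minimum. With both end structures shared, the reaction energy in electronic energy between the separate, relaxed molecules of the two sides at ωB97M-V/def2-TZVP//B3LYP-D3(BJ)/def2-SVP in the gas phase on the boat path, -18.2 kcal/mol, and that on the chair path, -18.2 kcal/mol, are about the same.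

How high does each transition state stand? Going from the boat path to the chair path lowers the barrier in electronic energy above the reactant at its lowest located minimum at ωB97M-V/def2-TZVP//B3LYP-D3(BJ)/def2-SVP in the gas phase by 4.8 kcal/mol, from 34.3 kcal/mol to 29.5 kcal/mol. The verdict for my notes: the chair path is favoured over the boat path, of the paths computed.

Where do the two transition states differ? On the breaking bond, the share of its change in bond order that O3-C1 has made at the chair transition state, 53%, is smaller than that at the boat transition state, 59%. The remaining quantities go in one line: the two paths are about the same in the share of its change in bond order that C5-C9 has made, the charge on C5, the charge on O3, the charge on C1 and the charge on C9, all at the transition state.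

Last entry, for reading beside that gap: the barriers from the geometry step itself. The barrier in electronic energy above the reactant at its lowest located minimum at B3LYP-D3(BJ)/def2-SVP in the gas phase on the boat path, 27.7 kcal/mol, is higher than that on the chair path, 23.1 kcal/mol.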